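`C[c:9]1[cH:2][cH:5]c(=O)o[cH:4]1.FC(F)[C:7]#[CH:8]>>C[C:9]1=[CH:2][C@H:5]2C(=O)O[C@@H:4]1[CH:8]=[C:7]2C(F)F`

`O=c1o[cH:4][c:9](C(F)(F)F)[cH:2][cH:5]1.FC(F)[C:7]#[CH:8]>>O=C1O[C@H:4]2[C:9](C(F)(F)F)=[CH:2][C@@H:5]1[C:7](C(F)F)=[CH:8]2`

As drawn, from left to right, either reaction is a Diels-Alder reaction of a 2-pyrone with an alkyne.

What stays the same in the methyl member and the trifluoromethyl member is the reacting framework. Each joins a six-membered pyrone ring, a cyclic ester with a ring oxygen and a carbonyl carbon side by side, to the same terminal alkyne, which carries a difluoromethyl group on C7 and a hydrogen on C8. In the ring, C5 stands next to the carbonyl carbon and C4 next to the ring oxygen. C2 and C9 lie between them, and C5, C2, C9 and C4 make up the diene, with double bonds drawn at C5-C2 and C9-C4. In both members two bonds form, C5-C7 and C4-C8, and no bond breaks as drawn. C5-C2 and C9-C4 each drop to a single bond, C2-C9 rises to a double bond, and the triple bond C7-C8 drops to a double bond. The one group that is changed sits on C9: a methyl group in the methyl member, a trifluoromethyl group in the trifluoromethyl member. C9 takes part in neither new bond; it is bonded directly to C4, an atom that gains a bond, and is separated from C5 by C2. Each product is a bridged bicyclic lactone with C4 and C5 as bridgeheads, linked by three bridges: the ring oxygen with the carbonyl carbon, the C2-C9 double bond, and the C7-C8 double bond, with the difluoromethyl group on C7.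

One set of geometries, from B3LYP-D3(BJ)/def2-SVP, serves both levels; the two barriers have one kind of zero: the separated molecules; electronic energy and the gas phase hold for every barrier here; which barrier is the lower is said only for gaps over 1.0 kcal/mol.

The methyl member comes to a barrier of 15.5 kcal/mol at B3LYP-D3(BJ)/def2-SVP, the trifluoromethyl member to one of 15.8 kcal/mol: 0.3 kcal/mol apart, and so too close to call.

At B3LYP-D3(BJ)/def2-TZVP the calculation gives 18.9 kcal/mol for the methyl member and 20.0 kcal/mol for the trifluoromethyl member; the gap is 1.1 kcal/mol, and the lower barrier is the methyl member's.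

The barriers move by +3.4 kcal/mol for the methyl member and by +4.2 kcal/mol for the trifluoromethyl member between B3LYP-D3(BJ)/def2-SVP and B3LYP-D3(BJ)/def2-TZVP; the gap, the trifluoromethyl member's barrier less the methyl member's, goes from +0.3 kcal/mol to +1.1 kcal/mol: a move of 0.8 kcal/mol.

Across 533 counted pairs of 315 reactions in this class, a barrier's move has a median size of 3.7 kcal/mol, a gap's move one of 0.5 kcal/mol, and eight of ten gaps move by no more than 1.0 kcal/mol; of the 344 pairs whose gap is called at B3LYP-D3(BJ)/def2-SVP, the order is kept at B3LYP-D3(BJ)/def2-TZVP by 296, turned round by none and too close to call for 48; the count holds this pair too.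

Where a further pair of the class comes in, the gap at B3LYP-D3(BJ)/def2-SVP carries over to B3LYP-D3(BJ)/def2-TZVP as it is, within 1.0 kcal/mol in eight cases of ten; the barriers themselves move at least twice as far: 3.7 kcal/mol in the median against 0.5 kcal/mol; what is counted is how the change of level carries through a pair, not the error of either level.

For this pair the gap's move is 0.8 kcal/mol: within the 1.0 kcal/mol of eight in ten; the order of the two is too close to call at B3LYP-D3(BJ)/def2-SVP and called at B3LYP-D3(BJ)/def2-TZVP, with the methyl member the lower.

How often such an estimate holds was counted on some computed cases of the class; for further cases it may hold less often.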